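The nitrone `C/[CH:5]=[N+:8](/C)[O-:7]` carries one methyl group on C5 and one on N8; O7 bears the formal negative charge and N8 the formal positive charge. The lactone `O=C1OC[CH:6]=[CH:1]1` has a five-membered ring with the double bond C1-C6 in it: C1 stands next to the carbonyl carbon, and C6 next to the ring methylene, which is bonded to the ring oxygen. Two orientations of the nitrone across C1-C6 are possible, and each makes two new bonds. One joins C5 to C1 and O7 to C6, as in `C/[CH:5]=[N+:8](/C)[O-:7].O=C1OC[CH:6]=[CH:1]1>>C[C@H:5]1[N:8](C)[O:7][C@H:6]2COC(=O)[C@@H:1]12`; the other joins C5 to C6 and O7 to C1, as in `C/[CH:5]=[N+:8](/C)[O-:7].O=C1OC[CH:6]=[CH:1]1>>C[C@@H:5]1[N:8](C)[O:7][C@@H:1]2C(=O)OC[C@H:6]12`. In both, C5-N8 and C1-C6 drop to a single bond. Each orientation comes in two shapes: with C5 on C1, path 1 is endo and path 2 is exo; with C5 on C6, path 3 is endo and path 4 is exo.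

From these structures the forecaster reasoned, mistakenly, that the carbonyl would make C1 the more electron-poor end of the double bond; that end is in fact the β carbon, C6. It also mistook C5 for the nucleophilic end, which in a nitrone is the oxygen, and so expected that C5 would bond to C1 and that the smaller O7 would close onto C6. The forecaster judged that paths 1 and 2 should therefore have lower barriers than paths 3 and 4. The forecaster reasoned that the endo approach would push the lactone ring toward the methyl groups of the nitrone. Within each orientation, the exo path should come below its endo partner.

What follows is electronic energy at ωB97M-V/def2-TZVP on geometries from B3LYP-D3(BJ)/def2-SVP in the gas phase, with each barrier counted from the separated molecules, wherever nothing else is named. The blind forecast that the barriers would rise in the order path 2, path 1, path 4 and path 3 does not hold: in rising order of the barrier in electronic energy above the separated molecules at ωB97M-V/def2-TZVP//B3LYP-D3(BJ)/def2-SVP in the gas phase: path 2, 9.0 kcal/mol; path 1, 10.6 kcal/mol; path 3, 15.6 kcal/mol; path 4, 17.3 kcal/mol.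

The bond orders are of Wiberg's kind, in the IAO basis and the charges are IAO charges, at B3LYP-D3(BJ)/def2-SVP. The transition state is central in all four paths. Of the new bonds on path 2, C5-C1 has made 38% of its change in bond order at the transition state of path 2, and O7-C6 has made 46% of its change in bond order. Path 1 shows the corresponding pair: C5-C1 has made 39% of its change in bond order at the transition state of path 1, and O7-C6 has made 46% of its change in bond order. With C5 on C6, C5-C6 has made 47% of its change in bond order at the transition state of path 4, and O7-C1 has made 37% of its change in bond order. Path 3 has its own pair of values: C5-C6 has made 49% of its change in bond order at the transition state of path 3, and O7-C1 has made 33% of its change in bond order. C5-C6 is further along than O7-C1 at the transition state of path 3.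

For the two paths that join C5 to C1, the barrier in electronic energy above the separated molecules at ωB97M-V/def2-TZVP//B3LYP-D3(BJ)/def2-SVP in the gas phase of path 2 lies 1.6 kcal/mol below that of path 1. Of this pair, path 2 is favoured over path 1, of the paths computed. Against path 3, the barrier in electronic energy above the separated molecules at ωB97M-V/def2-TZVP//B3LYP-D3(BJ)/def2-SVP in the gas phase of path 3 lies 6.6 kcal/mol above that of path 2. Against path 4, the barrier in electronic energy above the separated molecules at ωB97M-V/def2-TZVP//B3LYP-D3(BJ)/def2-SVP in the gas phase of path 2 lies 8.3 kcal/mol below that of path 4. Across the four paths the calculation gives a range of 8.3 kcal/mol between the lowest and the highest value of the barrier in electronic energy above the separated molecules at ωB97M-V/def2-TZVP//B3LYP-D3(BJ)/def2-SVP in the gas phase in the series. For the four products, in rising order of the reaction energy in electronic energy between the separate, relaxed molecules of the two sides at ωB97M-V/def2-TZVP//B3LYP-D3(BJ)/def2-SVP in the gas phase: path 2, -32.1 kcal/mol, and path 1, -31.8 kcal/mol, about the same; path 4, -27.0 kcal/mol; path 3, -25.1 kcal/mol.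

On path 2 the two alkene carbons carry a charge of -0.28 e on C1 at the transition state of path 2 and a charge of -0.06 e on C6. On path 1 they carry a charge of -0.28 e on C1 at the transition state of path 1 and a charge of -0.06 e on C6. On path 4 they carry a charge of -0.19 e on C6 at the transition state of path 4 and a charge of -0.16 e on C1. On path 3 they carry a charge of -0.17 e on C6 at the transition state of path 3 and a charge of -0.17 e on C1. The dipole atoms C5 and O7 remain to be compared. In rising order of the charge on C5 at the transition state: path 3, -0.03 e, and path 4, -0.03 e, about the same; path 2, 0.00 e, and path 1, 0.01 e, about the same. Does the charge on C5 at the transition state go along with the barrier? Among the four paths, in every pair that differs in both, the lower barrier in electronic energy above the separated molecules at ωB97M-V/def2-TZVP//B3LYP-D3(BJ)/def2-SVP in the gas phase goes with the more positive charge on C5 at the transition state; in two further pairs the barrier differs though that charge does not. In rising order of the charge on O7 at the transition state: path 1, -0.42 e, and path 2, -0.42 e, about the same; path 3, -0.39 e, and path 4, -0.39 e, about the same. Does the charge on O7 at the transition state go along with the barrier? Among the four paths, in every pair that differs in both, the lower barrier in electronic energy above the separated molecules at ωB97M-V/def2-TZVP//B3LYP-D3(BJ)/def2-SVP in the gas phase goes with the more negative charge on O7 at the transition state; in two further pairs the barrier differs though that charge does not.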